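`C[C@@H:9]1[N:3]=[N:1][CH2:4][CH:7]=[C:2]1C(F)(F)F`

The bonds to be made and broken among C9, N3, N1, C4, C7 and C2 are all on view in `C[C@@H:9]1[N:3]=[N:1][CH2:4][CH:7]=[C:2]1C(F)(F)F>>C/[CH:9]=[C:2](\C(F)(F)F)[CH:7]=[CH2:4].[N:3]#[N:1]`.

The step drawn here, read from left to right, is a retro-Diels-Alder loss of dinitrogen from a 3,6-dihydropyridazine to a diene.

What is the reactant? It is a six-membered ring that runs C9, N3, N1, C4, C7, C2 and back to C9. N1-N3 and C2-C7 are its two double bonds, and the other four ring bonds are single.

What sits on the ring atoms? C9 is a stereocentre bearing a methyl group and one hydrogen. C4 is a methylene between N1 and C7. C7 bears one hydrogen. C2 bears the trifluoromethyl group and no hydrogen. Each nitrogen is bonded to its ring neighbours alone.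

Which bonds are lost? Two bonds break: C9-N3 and C4-N1. These are the two carbon-nitrogen bonds of the ring, one on each side of the nitrogen pair. Their loss opens the ring and releases both nitrogen atoms as a separate molecule.

What happens to the remaining bonds? No atom pair is joined here that was apart in the reactant: the other four changes are changes of order between neighbours. C9-C2 rises to a double bond, and C7-C4 rises to a double bond. C2-C7 drops to a single bond. N1-N3 becomes the triple bond of dinitrogen.

What stands on the product side? Beside dinitrogen stands the open-chain diene `[CH2:4]=[CH:7]/[C:2](=[CH:9]/C)C(F)(F)F`. C9, a stereocentre in the ring, is now an alkene carbon bearing the methyl group and its hydrogen, C4 is a terminal methylene, and C2 still bears the trifluoromethyl group.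

Gas phase, electronic energies, barriers from the reactant at its lowest located minimum; the geometries come from B3LYP-D3(BJ)/def2-SVP.

From B3LYP/def2-SVP to B3LYP-D3(BJ)/def2-SVP this step's barrier goes from 8.6 kcal/mol to 8.7 kcal/mol: by +0.1 kcal/mol. That move has a median of -0.2 kcal/mol in its class (326 steps computed alike) and runs from -0.8 kcal/mol to +0.4 kcal/mol in eight of ten: this step lies inside that span. Between B3LYP/def2-SVP and B3LYP-D3(BJ)/def2-SVP the class's median move is small, -0.2 kcal/mol: on a next step of this class computed alike it is the allowance that counts: 0.6 kcal/mol around the barrier at B3LYP/def2-SVP with the median added, as in eight of ten or more of these steps. Tried on this step: 8.4 kcal/mol expected, 8.7 kcal/mol found at B3LYP-D3(BJ)/def2-SVP: off by 0.3 kcal/mol, inside the allowance.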